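In `CC(C)(C)[C:8]1=[CH:3][C:6](=O)[C:5](=[O:4])[N:7]1C>>CC(C)(C)/[C:8](=[N:7]\C)[CH:3]=[C:6]=O.[C-:5]#[O+:4]` the bonds that have to break are N7-C5 and C5-C6, and no bond forms between atoms that were unconnected in the reactant. Both of these bonds end at C5, the amide carbonyl carbon. C5 leaves the ring with O4 as its only partner, and this pair of atoms is carbon monoxide, `[C-]#[O+]`.

The reactant `C[N:7]1[C:5](=[O:4])[C:6](=O)[CH:3]=[C:8]1C(C)(C)C` is a five-membered ring of N7, C5, C6, C3 and C8. N7 carries a methyl group, C8 carries a tert-butyl group, and C3 carries the one ring hydrogen. C5 and C6 are adjacent carbonyl carbons, and C8 and C3 share the ring double bond.

Taking C5 out opens the ring at two places and leaves a chain of four atoms, C6, C3, C8 and N7, with one bond missing at each end. The chain makes up for this within itself. N7 has lost a partner and takes a second bond to C8, so N7-C8 rises to a double bond, and this unit is an imine. C8 now has one bond too many, so C3-C8 drops to a single bond. C3 then has a bond to spare for C6, which has lost C5, so C6-C3 rises to a double bond. C6 keeps its own carbonyl oxygen and is now double-bonded on both sides, and this unit is a ketene. On the departing fragment C5-O4 rises to a triple bond, with the formal negative charge on carbon and the formal positive charge on oxygen.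

The organic product `C/N=C(/C=C=O)C(C)(C)C` is an open chain with the imine at one end and the ketene at the other, and the methyl and tert-butyl groups stay where they were. Neither product contains a ring. All of these changes belong to the same step, which passes over one saddle point. What remains to ask is how high that saddle point lies.

Each number in a solvent rests on single points at the gas-phase geometries, in electronic energy at B3LYP-D3(BJ)/def2-SVP, and is set against the gas phase; the barrier is counted from the minimum at the reactant end of the path; up to 0.5 kcal/mol counts as about the same. For this loss of carbon monoxide the calculation finds a barrier of 47.7 kcal/mol in the gas phase. In acetonitrile the conductor-like model raises the barrier by 5.3 kcal/mol and SMD raises it by 6.9 kcal/mol. In toluene the conductor-like model raises the barrier by 2.9 kcal/mol and SMD raises it by 4.6 kcal/mol. In the conductor-like model the barrier comes out 2.4 kcal/mol higher in acetonitrile than in toluene. The charges are IAO charges. The labelled atoms are the ring atoms N7, C5, C6, C3 and C8 and the carbonyl oxygen O4 on C5; at them N7-C5 and C5-C6 break, N7-C8 and C6-C3 rise to double bonds, C5-O4 rises to a triple bond, and C3-C8 drops to a single bond. Signs aside, the labelled atoms bear about as much charge at the transition state as at the reactant end of the path. Take 100 steps computed alike whose labelled atoms bear about as much charge, signs aside, at the transition state: acetonitrile in the conductor-like model lowers the barrier in 55 of them, leaves it about the same in 33 and raises it in 12; this step is among the 12 with the higher barrier; in SMD acetonitrile raises this step's barrier.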